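`C/[N:7]=[N:4]/[N:1](C)[C:6](=O)O`

C6-N4 has to form and N1-C6 has to break in the step `C/[N:7]=[N:4]/[N:1](C)[C:6](=O)O>>C/[N:7]=[N+:4](\[C:6](=O)O)[N-:1]C`. What is called its class here: steps of two public data sets, computed anew, whose bonds form, break and change in order between the same elements and in the same pattern as this one's.

What is the starting molecule? It is a triazene, a chain of three nitrogen atoms in the order N7, N4, N1. N7 carries a methyl group and is joined to N4 by a double bond. N4 has its two nitrogen neighbours and no other substituent: the double bond runs to N7 and a single bond runs to N1. N1 is the branching point of the chain, and it carries a second methyl group and C6. C6 is the carbon of a carboxylic acid group, with one doubly bonded oxygen and one hydroxyl oxygen. No atom of this molecule has a formal charge as drawn, and it holds no ring.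

Where does the carboxylic acid group travel? It leaves N1 and arrives at N4, the next atom along the chain. These two nitrogen atoms are bonded to each other on both sides of the arrow, so the group passes between neighbours, and the chain of three nitrogen atoms stays whole. C6 keeps both of its oxygen atoms on the way.

What of the other end of the chain? N4-N7 stands as a double bond on both sides of the arrow as drawn, and N7 keeps its methyl group.

What is new in the product? The new bond is C6-N4. N4 now bears C6 and a formal positive charge, and N1, left with its methyl group and N4, bears a formal negative charge.

Electronic energies in the gas phase, barriers from the minimum at the reactant end of the path; both levels on geometries from B3LYP-D3(BJ)/def2-SVP. 61.3 kcal/mol at B3LYP/def2-SVP, 61.3 kcal/mol at B3LYP-D3(BJ)/def2-SVP: this step's barrier moves by 0.0 kcal/mol between the two. That move has a median of +0.3 kcal/mol in its class (59 steps computed alike) and runs from -0.6 kcal/mol to +0.7 kcal/mol in eight of ten: this step lies inside that span. A small median move, +0.3 kcal/mol: what counts on a next step of this class computed alike is the allowance, 0.9 kcal/mol around the barrier at B3LYP/def2-SVP with the median added: it held in eight of ten or more of these steps. For this step too the sum came within the allowance: 61.6 kcal/mol, 0.3 kcal/mol from its barrier at B3LYP-D3(BJ)/def2-SVP; with nothing added the two barriers lie 0.0 kcal/mol apart; this step is itself among the 59 steps counted.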